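What does it cost to stitch these two molecules into one ring? The step as drawn is `CC(C)/[CH:8]=[S+:6]/[O-:5].c1csc([CH:9]=[CH2:1])c1>>CC(C)[C@H:8]1[S:6][O:5][CH2:1][C@@H:9]1c1cccs1`. The step drawn here, read from left to right, is a 1,3-dipolar cycloaddition of a sulfine (a thiocarbonyl oxide) to an alkene. Partner A is `CC(C)/[CH:8]=[S+:6]/[O-:5]`, which bears O5, S6 and C8, and partner B is `[CH2:1]=[CH:9]c1cccs1`, which bears C1 and C9.

Which atoms have to find new neighbours? In partner A, S6 stands between C8 and O5, and C8 carries a hydrogen and an isopropyl group. In partner B, C9 carries a hydrogen and the thiophene ring, and C1 is a methylene end. Two bonds form: C8-C9 and O5-C1. C8-S6 drops to a single bond, and C9-C1 drops to a single bond. In the product, S6 is joined to O5 and C8, O5 to C1, C1 to C9, and C9 to C8: a ring of five atoms, with the isopropyl group and the thiophene ring on neighbouring carbons.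

How far apart are the reacting atoms at the top of the climb? The transition state, whose reacting atoms form a ring of five, is exo in shape and has 2.33 Å for C8-C9 and 2.00 Å for O5-C1 at the transition state. The same bonds finish as C8-C9 measuring 1.56 Å at the product end of the path and O5-C1 measuring 1.41 Å.

How much of each new bond exists at that point? By bond order is meant the Wiberg bond order in the IAO basis, by charge the IAO charge, at B3LYP-D3(BJ)/def2-SVP. The optimised structure has a C8-C9 bond order of 0.32 at the transition state and an O5-C1 bond order of 0.42. C8-C9 has made 33% of its change in bond order, and O5-C1 has made 43% of its change in bond order. The bonds of the partners' own frames carry a C8-S6 bond order of 1.34, a C9-C1 bond order of 1.44 and an S6-O5 bond order of 1.10.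

Where between reactant and product does this point lie? The transition state is early, and along the path the bonds change in one stage.

Now for the energies: unless something else is named, an energy here is a free energy (harmonic, 1 M) at PBE0-D3(BJ)/def2-TZVP on geometries from B3LYP-D3(BJ)/def2-SVP in the gas phase, and a barrier is counted from the complex of the two partners.

Which partner gives electrons? The frontier orbitals offer two possible pairings, and the gap from the HOMO of partner B to the LUMO of partner A at B3LYP-D3(BJ)/def2-SVP, 4.1 eV, is smaller than the gap from the HOMO of partner A to the LUMO of partner B at B3LYP-D3(BJ)/def2-SVP, 5.4 eV. In the calculation, partner B has given up 0.04 e of charge at the transition state, and partner A has taken up 0.04 e of charge at the transition state.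

What does it take to bend each partner into shape? The electronic distortion energy of partner B at B3LYP-D3(BJ)/def2-SVP in the gas phase, 8.1 kcal/mol, is smaller than that of partner A, 14.4 kcal/mol. Once bent, the pair meets with an electronic interaction energy of -14.3 kcal/mol between the two distorted partners at the transition state at B3LYP-D3(BJ)/def2-SVP in the gas phase.

How high, then, is the climb? The step needs a 24.8 kcal/mol barrier in free energy (harmonic, 1 M) above the complex of the two partners at PBE0-D3(BJ)/def2-TZVP//B3LYP-D3(BJ)/def2-SVP in the gas phase.

Where does the step end? The ring closes with a -18.8 kcal/mol reaction energy in free energy (harmonic, 1 M) between the minima at the two ends of the path at PBE0-D3(BJ)/def2-TZVP//B3LYP-D3(BJ)/def2-SVP in the gas phase.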